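`CC(=O)[C@H:4]([CH2:2]c1ccccc1)[O:9][CH:7]=[O:5]`

Reading the drawing: the reacting carbon C4 bears an acetyl group and O9, the ester oxygen of a formate, and its neighbour C2 bears a phenyl ring and the hydrogen H2.

The step as drawn: `CC(=O)[C@H:4]([CH2:2]c1ccccc1)[O:9][CH:7]=[O:5]>>CC(=O)/[CH:4]=[CH:2]/c1ccccc1.[O:9]=[CH:7][OH:5]`.

As drawn, from left to right, this step is an ester pyrolysis (syn elimination of an acid from a carboxylic or carbonic ester).

The left side is one molecule, `CC(=O)[C@H:4]([CH2:2]c1ccccc1)[O:9][CH:7]=[O:5]`, with C4 a stereocentre as drawn. The right side is two molecules: the unsaturated ketone `CC(=O)/[CH:4]=[CH:2]/c1ccccc1` and formic acid, `[O:9]=[CH:7][OH:5]`. One bond is new on the product side: H2-O5, which joins that hydrogen to the carbonyl oxygen of the formate. Two bonds are gone: H2-C2, and C4-O9, the link between the formate and the carbon chain. C2-C4 rises to a double bond, which stands between the phenyl ring and the acetyl group, with those two groups trans across it. The stereocentre at C4 is gone on the right. Inside the formate unit, O9-C7 rises to a double bond and C7-O5 drops to a single bond. The two oxygens trade roles: O9, the ester oxygen on the left, is the carbonyl oxygen of the acid on the right, and O5, the carbonyl oxygen on the left, is its hydroxyl oxygen, carrying H2.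

Throughout this class one molecule becomes two; the two reaction energies told here are taken between the separate, relaxed molecules of the two sides, as the product side's energy less the reactant side's; the level is B3LYP-D3(BJ)/def2-SVP in the gas phase, for geometries and harmonic frequencies too; 298.15 K, every species an ideal gas at 1 atm. The correction of this step is -14.3 kcal/mol: its reaction energy is 13.8 kcal/mol in electronic energy and -0.5 kcal/mol in free energy. The entropy term alone comes to -12.4 kcal/mol: two molecules move and turn freely where one did, and what was vibration is now free motion; the rest of the correction, -1.9 kcal/mol, is zero-point energy and thermal enthalpy. Leaving the class aside and counting all 8,144 computed steps in which one molecule becomes two, none larger than 24 non-hydrogen atoms, the corrections centre on a median of -15.1 kcal/mol, with four in five between -17.1 kcal/mol and -13.3 kcal/mol; for a step whose class is not counted, that gives: electronic reaction energy less 15.1 kcal/mol, margin 2.0 kcal/mol. The margin is too narrow for some kinds of splitting, though, which take off about 18 kcal/mol. Within the class, over 226 counted steps, the correction has its median at -14.9 kcal/mol; -15.9 kcal/mol to -14.0 kcal/mol holds four of five; the step told here stands inside that range. The class's rule gives a further step's reaction energy in free energy as its electronic reaction energy less 14.9 kcal/mol, give or take 1.0 kcal/mol (how far that range reaches from its median); such a margin covers the correction alone and says nothing of how accurate either reaction energy is. For this step the coarser estimate is -1.3 kcal/mol, the computed value -0.5 kcal/mol: 0.8 kcal/mol away, inside the coarser rule's margin of 2.0 kcal/mol. Worked with the class's median, 13.8 kcal/mol less 14.9 kcal/mol comes to -1.1 kcal/mol, 0.6 kcal/mol from the computed -0.5 kcal/mol, inside the class's margin of 1.0 kcal/mol; here the class's rule comes nearer.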